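`C[C:2]#[N+:9][S-:5].N#CC/[N:7]=[CH:4]/c1ccccc1>>C[C:2]1=[N:9][S:5][C@H:4](c2ccccc2)[N:7]1CC#N`

`C[C:2]#[N+:9][S-:5].FC(F)(F)/[N:7]=[CH:4]/c1ccccc1>>C[C:2]1=[N:9][S:5][C@@H:4](c2ccccc2)[N:7]1C(F)(F)F`

The pair shown is made of two reactions of a single class: from left to right as drawn, a 1,3-dipolar cycloaddition of a nitrile sulfide to an imine each time.

Both the cyanomethyl member and the trifluoromethyl member start from one nitrile sulfide, `C[C:2]#[N+:9][S-:5]`, in which a methyl group sits on C2, C2 is triply bonded to N9, and N9 is bonded to S5, with a formal positive charge on N9 and a formal negative charge on S5. The other molecule on the left-hand side of each member is an imine, with the double bond N7-C4 and with a phenyl group and a hydrogen on C4. The right-hand side of each member is one neutral molecule containing a five-membered ring of two carbons, two nitrogens and one sulfur. In ring order its atoms are C2, N9, S5, C4 and N7. Two new bonds stand there that the left-hand side lacks: C2-N7 and S5-C4. No connection between atoms is gone; C2-N9 is a double bond on the right-hand side, N7-C4 drops to a single bond, and the formal charges are gone. The one changed group is the substituent on N7, an atom whose bonds change: in the cyanomethyl member a cyanomethyl group, attached through its methylene carbon, which carries the cyano group; in the trifluoromethyl member a trifluoromethyl group, attached through its carbon. On the left-hand side this group stands on the imine nitrogen, and on the right-hand side on the ring nitrogen, next to C2 and C4.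

Reaction energies are ranked with their signs, the more negative being the lower, and not ranked at 1.0 kcal/mol or less apart; the reaction energies compared come from the single level B3LYP-D3(BJ)/def2-SVP, for the gas phase; right-hand side less left-hand side, taken between the separate, relaxed molecules of the two sides: that is either member's reaction energy; structures are not part of the comparison: reactants and products are those of B3LYP-D3(BJ)/def2-SVP, and so are the harmonic frequencies; zero-point correction means adding, for each molecule, the energy that its harmonic vibrations keep at absolute zero.

The reaction energies in electronic energy are -38.8 kcal/mol (the cyanomethyl member) and -35.8 kcal/mol (the trifluoromethyl member), so that the cyanomethyl member lies 3.0 kcal/mol lower.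

For the reaction energy in the zero-point-corrected energy the calculation returns -35.1 kcal/mol for the cyanomethyl member and -32.5 kcal/mol for the trifluoromethyl member; the two differ by 2.6 kcal/mol, with the cyanomethyl member the lower.

Subtracting the cyanomethyl member's reaction energy from the trifluoromethyl member's gives the energy of a formal exchange: the trifluoromethyl member's reaction forwards, the cyanomethyl member's backwards.

As the kind of energy changes, the cyanomethyl member's reaction energy shifts by +3.7 kcal/mol, the trifluoromethyl member's by +3.3 kcal/mol; with its sign, the difference is +3.0 kcal/mol before and +2.6 kcal/mol after the change, 0.4 kcal/mol apart.

From 56 reactions of this class 67 pairs were formed and counted: a pair's difference changes by a median of 0.7 kcal/mol, against 4.0 kcal/mol for a reaction energy alone, both as sizes; in eight pairs out of ten the change is 1.0 kcal/mol or less; a lower member can be named in electronic energy in 51 pairs: in the zero-point-corrected energy the same member is lower in 49, the other in none, and the call is too close in 2; that count includes this pair.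

Looking ahead to the next pair of this class, take the difference in the zero-point-corrected energy to be its value in electronic energy: within 1.0 kcal/mol of that value eight times out of ten; in 49 of the 51 ranked pairs the lower member stays the same; for a single reaction energy the median shift is 4.0 kcal/mol, two times the difference's 0.7 kcal/mol or more; what is measured is the change of the kind of energy, not the error of the harmonic treatment.

Held against that rule, this pair's difference changes by 0.4 kcal/mol, within the rule's 1.0 kcal/mol; in electronic energy as in the zero-point-corrected energy, the lower reaction energy belongs to the cyanomethyl member.

How often such an estimate holds was counted on some computed cases of the class; for further cases it may hold less often.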